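`[H]/[C-:6]=C1\CC[C:3](C)([CH3:5])[N+:7]1=C`

Four bonds have to be accounted for before any energy is worth asking about. C6-H5 forms. C5-H5 breaks. C3-N7 breaks. C3-C5 rises to a double bond. That much can be read from the drawn structures, `[H]/[C-:6]=C1\CC[C:3](C)([CH3:5])[N+:7]1=C` on the one side and `C=[N:7]C(CC[C:3](C)=[CH2:5])=[CH2:6]` on the other.

What does the starting structure offer? Its ring has five members and holds the positively charged N7, which also carries an exocyclic methylene group. Next to N7 in the ring stands C3, bearing two methyl groups, and C5 is the carbon of one of them. On the other side of N7 a ring carbon is doubly bonded to C6, which is drawn with a negative charge and one hydrogen. H5 leaves the methyl carbon and ends on C6, the ring opens at C3-N7, and the product is an open chain with no formal charges.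

What must be known next? How high is the saddle point of this step, and how much does the number depend on the level at which it is evaluated? A convention has to be fixed beforehand: what follows is electronic energy at B3LYP-D3(BJ)/def2-SVP in the gas phase wherever nothing else is named, with each barrier counted from the minimum at the reactant end of the path.

Where the geometries were optimised, the step has a barrier in electronic energy above the minimum at the reactant end of the path at B3LYP-D3(BJ)/def2-SVP in the gas phase that comes to 42.3 kcal/mol. What lies at the far end of the path? For the open-chain product the same calculation finds a reaction energy of -43.3 kcal/mol in electronic energy between the minima at the two ends of the path at B3LYP-D3(BJ)/def2-SVP in the gas phase.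

Now the single points on those geometries, one level after the other. The next level in turn yields a barrier in electronic energy above the minimum at the reactant end of the path at M06-2X/def2-TZVP//B3LYP-D3(BJ)/def2-SVP in the gas phase that comes to 46.5 kcal/mol. How does that stand against the starting number? Here, set against B3LYP-D3(BJ)/def2-SVP, M06-2X/def2-TZVP//B3LYP-D3(BJ)/def2-SVP raises the barrier, counted from the minimum at the reactant end of the path, by 4.2 kcal/mol, both in electronic energy in the gas phase. For the product it returns a reaction energy of -42.9 kcal/mol in electronic energy between the minima at the two ends of the path at M06-2X/def2-TZVP//B3LYP-D3(BJ)/def2-SVP in the gas phase.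

What does the remaining level say of the same saddle point? It comes out with a barrier in electronic energy above the minimum at the reactant end of the path at ωB97M-V/def2-TZVP//B3LYP-D3(BJ)/def2-SVP in the gas phase that comes to 46.3 kcal/mol. As for the shift, set against B3LYP-D3(BJ)/def2-SVP, ωB97M-V/def2-TZVP//B3LYP-D3(BJ)/def2-SVP raises the barrier, counted from the minimum at the reactant end of the path, by 3.9 kcal/mol, both in electronic energy in the gas phase. The product end of the path then has a reaction energy of -41.8 kcal/mol in electronic energy between the minima at the two ends of the path at ωB97M-V/def2-TZVP//B3LYP-D3(BJ)/def2-SVP in the gas phase.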